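A: Start from `NC(=O)N1CC1`, labelled `O=[C:1]([NH2:6])[N:5]1[CH2:8][CH2:9]1`. On seeing it, the forecaster thought of a fragmentation in which the migrating amino group would spare N5 from being left bare.

B: Spell out the bonds for me as drawn.

A: The three-membered ring holds N5, C8 and C9. N5-C8 breaks and N5-C9 breaks, which frees `C=C`. N6-C1 breaks and N6-N5 forms, which gives `NN=C=O`.

B: How did the forecaster get to a barrier?

A: The forecaster reasoned that opening the ring and building the cumulated system would help. It reasoned that cutting two ring bonds and the amide bond would cost a great deal. The barrier was expected to be large but not prohibitive.

B: And the geometry?

A: The forecaster expected the two ring bonds to stretch symmetrically and to go ahead of the migration. It thought that the amino nitrogen would begin to bond to N5 only once N5 had become short of electrons, so the new bond should still be long at the saddle point. The forecaster judged the ring bonds roughly midway and the new bond short of midway, so it expected a central transition state.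

B: Then the optimised structures. Where do the ring bonds begin?

A: The ring starts with N5-C8 measuring 1.44 Å at the reactant end of the path and N5-C9 measuring 1.46 Å. The saddle point, which has a single imaginary frequency of 421i cm-1, shows N5-C9 measuring 2.34 Å at the transition state. On that ring bond, the forecast of 2.15 Å for N5-C9 is 0.19 Å shorter than the calculated value.

B: Is the other ring bond any different there?

A: Side by side, N5-C8 at the transition state, 2.34 Å, and N5-C9, 2.34 Å, are about the same.

B: Now the migrating nitrogen.

A: The optimised saddle point has N6-N5 measuring 1.93 Å at the transition state, and the path ends with N6-N5 measuring 1.39 Å at the product end of the path. The blind forecast of 1.85 Å for N6-N5 at the transition state is 0.08 Å shorter than the calculated value and counts as a hit.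

B: What of the bond that N6 leaves?

A: It begins as N6-C1 measuring 1.37 Å at the reactant end of the path and the saddle point has N6-C1 measuring 1.49 Å at the transition state.

B: Which of these bonds move in the imaginary mode?

A: Among the stretches, N6-N5 makes up 34% of the stretching of the four forming and breaking bonds in the imaginary mode, while N6-C1 makes up 0% of the stretching of the four forming and breaking bonds in the imaginary mode. Each ring bond contributes too: N5-C8 makes up 33% of the stretching of the four forming and breaking bonds in the imaginary mode, and N5-C9 makes up 33% of the stretching of the four forming and breaking bonds in the imaginary mode.

B: Lengths alone do not tell me how far each bond has come. What do the bond orders say?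

A: A word on definitions: charges are IAO charges and bond orders are Wiberg bond orders in the IAO basis, at B3LYP-D3(BJ)/def2-SVP. By that measure, N5-C8 has made 81% of its change in bond order at the transition state, and N5-C9 has made 80% of its change in bond order. For the migration, N6-N5 has made 47% of its change in bond order, and N6-C1 has made 34% of its change in bond order.

B: And the ethylene unit, and C1-N5?

A: The calculation finds a C8-C9 bond order of 1.77 and a C1-N5 bond order of 1.44.

B: Ring bonds against the new bond?

A: In the calculation, at the transition state, N5-C9 is further along than N6-N5.

B: Over all four?

A: As a whole, the four forming and breaking bonds have made 61% of their change in bond order on average at the transition state. On where the saddle point lies along the path, the blind forecast that the transition state would be central does not hold: the transition state is late.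

B: That leaves the energies. By what convention?

A: For the energies, what follows is electronic energy at ωB97M-V/def2-TZVP on geometries from B3LYP-D3(BJ)/def2-SVP in the gas phase wherever nothing else is named, with each barrier counted from the minimum at the reactant end of the path. Between reactant and products lies a 40.7 kcal/mol reaction energy in electronic energy between the minima at the two ends of the path at ωB97M-V/def2-TZVP//B3LYP-D3(BJ)/def2-SVP in the gas phase.

B: How high is the climb itself?

A: The climb comes out as a 77.5 kcal/mol barrier in electronic energy above the minimum at the reactant end of the path at ωB97M-V/def2-TZVP//B3LYP-D3(BJ)/def2-SVP in the gas phase. Here the blind forecast of 52.0 kcal/mol for the barrier in electronic energy above the minimum at the reactant end of the path at ωB97M-V/def2-TZVP//B3LYP-D3(BJ)/def2-SVP in the gas phase lies 25.5 kcal/mol under the calculated value.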